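What would somebody make of `C/[N:6]=[C:9](\C)[CH:2]=[CH2:4]` going to `C[N:6]1[CH2:4][CH:2]=[C:9]1C` with nothing but the drawings to go on? The forecaster thought first of a ring closure across the two ends of the conjugated chain. In the drawings C4 is the terminal methylene carbon of the vinyl group and N6 is the imine nitrogen that bears a methyl group. The C4-N6 bond forms, and that closes a ring of four atoms: N6, C4, C2 and C9. C2-C4 drops to a single bond, C9-C2 rises to a double bond, and C9-N6 drops to a single bond. So much can be read from the structures.

What has to be known next is the cost. The forecaster reasoned that the small ring would be the less stable isomer, and that the chain would give up its conjugation on closing. It reasoned that a closure of this kind should carry a high barrier of its own, since the ends would have to come within bonding distance while the pi system was being disrupted. The two methyl groups were expected to give no help that would count. The forecaster concluded that the barrier should be the intrinsic cost set on top of an unfavourable reaction energy. The forecaster argued that a step costing energy should have a transition state like the product, with the ring almost closed. The new bond was expected to be still longer there than a single bond.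

How close have the two ends come at the saddle point? The calculation gives C4-N6 measuring 2.03 Å at the transition state, against C4-N6 measuring 1.50 Å at the product end of the path. Is it a true saddle point of this motion? The calculation finds a single imaginary frequency of 604i cm-1, and along the path the bonds change in one stage.

A distance alone does not say how much bond there is. Before reading that, the convention: bond orders are Wiberg bond orders in the IAO basis and charges are IAO charges, at B3LYP-D3(BJ)/def2-SVP. The calculation gives a C4-N6 bond order of 0.58 at the transition state, and C4-N6 has covered 56% of the way to its product bond order. What of the three bonds of the old chain? The calculation shows a C2-C4 bond order of 1.35, a C9-C2 bond order of 1.45 and a C9-N6 bond order of 1.41.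

Does charge move between the two ends as they meet? For the carbon end the calculation gives C4 with a charge of -0.25 e at the reactant end of the path and C4 with a charge of -0.13 e at the transition state. For the nitrogen end it gives N6 with a charge of -0.29 e at the reactant end of the path and N6 with a charge of -0.26 e at the transition state.

Now the energies can be asked for, and again the convention comes before the number: what follows is electronic energy at ωB97M-V/def2-TZVP on geometries from B3LYP-D3(BJ)/def2-SVP in the gas phase wherever nothing else is named, with each barrier counted from the minimum at the reactant end of the path. Where does the closed ring lie against the open chain? The calculation gives a reaction energy of 13.6 kcal/mol in electronic energy between the minima at the two ends of the path at ωB97M-V/def2-TZVP//B3LYP-D3(BJ)/def2-SVP in the gas phase. How high is the climb to the saddle point? The calculation gives a barrier of 45.7 kcal/mol in electronic energy above the minimum at the reactant end of the path at ωB97M-V/def2-TZVP//B3LYP-D3(BJ)/def2-SVP in the gas phase.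

That leaves the three guesses, one at a time. On the length of the new bond: the blind forecast of 2.05 Å for C4-N6 at the transition state came out 0.02 Å too long, which counts as a hit. On the height of the climb: the blind forecast of 42.0 kcal/mol for the barrier in electronic energy above the minimum at the reactant end of the path at ωB97M-V/def2-TZVP//B3LYP-D3(BJ)/def2-SVP in the gas phase came out 3.7 kcal/mol too low. On where the saddle point stands along the path: the blind forecast that the transition state would be late does not hold: the transition state is central.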